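`C[S@:1]([CH2:8][C:4](C=O)=[CH2:7])=[O:5]>>C[S:1][O:5][CH2:7][C:4](C=O)=[CH2:8]`

`C[S@:1]([CH2:8][C:4](C(F)F)=[CH2:7])=[O:5]>>C[S:1][O:5][CH2:7][C:4](C(F)F)=[CH2:8]`

Each of the two reactions drawn here, read from left to right, is a [2,3]-sigmatropic rearrangement of an allylic sulfoxide or selenoxide (the Mislow-Evans type).

A single group separates the two structures: C4 carries a formyl group in the formyl member and a difluoromethyl group in the difluoromethyl member. Each reactant is an allylic sulfoxide in which S1 bears a methyl group, the oxygen O5 and the methylene carbon C8; C8 is joined to C4, and C4 is doubly bonded to the terminal methylene carbon C7. In both reactions, C7-O5 forms and C8-S1 breaks. S1-O5 drops to a single bond, C7-C4 drops to a single bond and C4-C8 rises to a double bond. At the transition state the reacting atoms form a ring of five atoms. The changed group sits on C4, which stands next to both C7 and C8, the carbons of the new bond and the broken one. Each product is an allylic sulfenate ester, with a methyl group on S1, O5 between S1 and C7, and C8 as the new terminal methylene carbon.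

No structure is optimised anew for either level: the geometries are those of B3LYP-D3(BJ)/def2-SVP; no lower barrier is named where the two lie within 1.0 kcal/mol; all barriers here are electronic energies in the gas phase; either member's barrier starts from the reactant at its lowest located minimum. The formyl member comes to a barrier of 13.2 kcal/mol at B3LYP-D3(BJ)/def2-SVP, the difluoromethyl member to one of 14.6 kcal/mol, a gap of 1.4 kcal/mol with the formyl member as the lower. For the formyl member the barrier at B3LYP-D3(BJ)/def2-TZVP is 20.3 kcal/mol, for the difluoromethyl member it is 21.0 kcal/mol, a gap of 0.7 kcal/mol: too close to call. The change from B3LYP-D3(BJ)/def2-SVP to B3LYP-D3(BJ)/def2-TZVP moves the formyl member's barrier by +7.1 kcal/mol and the difluoromethyl member's by +6.4 kcal/mol; taken as the difluoromethyl member's barrier less the formyl member's, the gap is +1.4 kcal/mol at B3LYP-D3(BJ)/def2-SVP and +0.7 kcal/mol at B3LYP-D3(BJ)/def2-TZVP, a move of 0.7 kcal/mol. Over 131 counted pairs, made of 119 reactions of this class, the same change of level moves a barrier by 6.2 kcal/mol in the median and a pair's gap by 0.6 kcal/mol, sizes without sign; eight of ten gaps move by 1.1 kcal/mol or less; of the 76 pairs with a called gap at B3LYP-D3(BJ)/def2-SVP the order is the same at B3LYP-D3(BJ)/def2-TZVP for 64, the other way round for none and too close to call for 12; this pair is among those counted. Should a further pair of this class come up, take the gap at B3LYP-D3(BJ)/def2-SVP as the estimate of the gap at B3LYP-D3(BJ)/def2-TZVP, usually to within 1.1 kcal/mol; a single barrier is another matter: its median move, 6.2 kcal/mol, is at least twice the gap's, 0.6 kcal/mol; how true either level is lies outside these numbers. With 0.7 kcal/mol, the move of this pair's gap lies within the allowance of 1.1 kcal/mol; and the order that is called at B3LYP-D3(BJ)/def2-SVP cannot be called at B3LYP-D3(BJ)/def2-TZVP.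

How often such an estimate holds was counted on some computed cases of the class; for further cases it may hold less often.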